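`C[N:5]([CH2:9][CH:7]=[CH2:3])[C:6](OC(F)(F)F)=[CH2:2]`

Student: If a paper quotes one barrier for this rearrangement, how far does that figure depend on the level that stands behind it?

Tutor: Start with the ring of atoms in which the bonds change. At the saddle point the reacting atoms C2, C3, C7, C9, N5 and C6 form a ring of six, and its shape in the optimised structure is a boat. The reactant is `C[N:5]([CH2:9][CH:7]=[CH2:3])[C:6](OC(F)(F)F)=[CH2:2]`. In it N5 carries a methyl group, the allyl chain that begins at C9, and the carbon C6, which holds the trifluoromethoxy group and the terminal methylene C2. The two open ends, C2 and C3, face each other across the chain. C2-C3 forms, and N5-C9 breaks. Around the ring the other four bonds change their order: C6-N5 rises to a double bond, C9-C7 rises to a double bond, C2-C6 drops to a single bond, and C7-C3 drops to a single bond. The result is `C/[N:5]=[C:6](\OC(F)(F)F)[CH2:2][CH2:3][CH:7]=[CH2:9]`, in which the nitrogen keeps its methyl group and the chain ends in a new terminal alkene.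

What is open now? How high is the saddle point above the reactant, what does each of the other levels make of it, and by how much does each differ from the level of the geometry?

One convention comes before any energy: barriers are counted from the reactant at its lowest located minimum; unless something else is named they are given in electronic energy, in the gas phase, at B3LYP-D3(BJ)/def2-SVP.

On the height of the saddle point, with the saddle point and the minima on both sides kept as optimised at B3LYP-D3(BJ)/def2-SVP, the barrier in electronic energy above the reactant at its lowest located minimum in the gas phase comes to 34.2 kcal/mol at B3LYP-D3(BJ)/def2-SVP, 35.6 kcal/mol at B3LYP/def2-SVP and 38.3 kcal/mol at M06-2X/def2-TZVP.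

The two sides of the step can be asked about as well. The geometry's own level gives a reaction energy in electronic energy between the separate, relaxed molecules of the two sides at B3LYP-D3(BJ)/def2-SVP in the gas phase that comes to -10.6 kcal/mol. Next in the same order stands a reaction energy in electronic energy between the separate, relaxed molecules of the two sides at B3LYP/def2-SVP//B3LYP-D3(BJ)/def2-SVP in the gas phase that comes to -11.2 kcal/mol. The third level yields a reaction energy in electronic energy between the separate, relaxed molecules of the two sides at M06-2X/def2-TZVP//B3LYP-D3(BJ)/def2-SVP in the gas phase that comes to -10.4 kcal/mol.

Now the shifts, each set against the level of the geometry. For the saddle point of this rearrangement, going from B3LYP-D3(BJ)/def2-SVP to B3LYP/def2-SVP//B3LYP-D3(BJ)/def2-SVP, in electronic energy in the gas phase, raises the barrier, counted from the reactant at its lowest located minimum, by 1.4 kcal/mol. For the third level, going from B3LYP-D3(BJ)/def2-SVP to M06-2X/def2-TZVP//B3LYP-D3(BJ)/def2-SVP, in electronic energy in the gas phase, raises the barrier, counted from the reactant at its lowest located minimum, by 4.1 kcal/mol.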